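Given the step `COC(=O)C[C:1]1=[CH:7][C@@H:6](C)[C:3](=[O:9])[CH2:2]1>>COC(=O)C[C:1](/[CH:7]=[CH:6]/C)=[CH2:2].[C-:3]#[O+:9]`, state which bonds change and how high its barrier is.

The ketone carbon C3 carries O9 and stands between two ring carbons: C2, a methylene, and C6, which bears a methyl group and one hydrogen. C6 is a stereocentre as drawn. C6 is joined to C7, a ring carbon with one hydrogen, and C7 is double-bonded to C1. C1 carries the side chain, a methylene linked to the methyl ester group, and closes the ring through C2. The reactant `COC(=O)C[C:1]1=[CH:7][C@@H:6](C)[C:3](=[O:9])[CH2:2]1` is therefore a five-membered ring holding one ketone and one carbon-carbon double bond, and neither neighbour of C3 belongs to that double bond.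

Reading across the arrow, C3 and O9 leave as `[C-:3]#[O+:9]`, carbon monoxide, drawn with a triple bond, a formal minus on carbon and a formal plus on oxygen. What remains is the open chain `[CH2:2]=[C:1](/[CH:7]=[CH:6]/C)CC(=O)OC`, in which C2 is a terminal methylene double-bonded to C1, and C6 carries the methyl group at the far end of the second double bond. Two bonds break, C6-C3 and C2-C3, and both of them are at the ketone carbon. No bond forms between atoms that were apart in the reactant. The remaining changes are changes of order: C1-C2 rises to a double bond, C6-C7 rises to a double bond, and C7-C1 drops to a single bond. C3-O9 rises to a triple bond. As drawn, the C6-C7 double bond of the chain is trans, with the methyl group and C1 on opposite sides, and the stereocentre at C6 is gone.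

What remains to be settled is the height of the one saddle point between the ring and the two fragments. Energies are electronic, at B3LYP-D3(BJ)/def2-SVP; the barrier is counted from the minimum at the reactant end of the path; each number in a solvent rests on single points at the gas-phase geometries and is set against the gas phase; 0.5 kcal/mol or less counts as about the same. The calculation gives this loss of carbon monoxide a barrier of 50.3 kcal/mol in the gas phase. In acetonitrile the conductor-like model raises the barrier by 2.3 kcal/mol and SMD raises it by 3.6 kcal/mol. In toluene the conductor-like model raises the barrier by 1.3 kcal/mol and SMD raises it by 2.8 kcal/mol. Of the two solvents in the conductor-like model, acetonitrile gives the higher barrier, by 1.0 kcal/mol. The ester group on the side chain of C1 carries none of the changing bonds. Charges are IAO charges. The labelled atoms are C1, C2, C3, C6 and C7 in the ring and O9 on C3, and at them C6-C3 and C2-C3 break, C6-C7 and C1-C2 rise to double bonds, C3-O9 rises to a triple bond and C7-C1 drops to a single bond. The labelled atoms bear 0.40 e less charge, whatever its sign, at the transition state than at the reactant end of the path. In every 100 steps computed alike whose labelled atoms bear over 0.10 e less charge, signs aside, at the transition state, acetonitrile in the conductor-like model lowers the barrier in 31, raises it in 34 and leaves it about the same in 35: this step belongs to the 34 with the higher barrier; in SMD acetonitrile raises this step's barrier.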